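`Clc1cccc([N:8]=[N+:4]=[N-:6])c1.C[C:3](C)=[CH2:1]`

An aryl ring on N8 and two methyl groups on C3 are the groups at the reacting atoms of `Clc1cccc([N:8]=[N+:4]=[N-:6])c1.C[C:3](C)=[CH2:1]>>C[C:3]1(C)[N:8](c2cccc(Cl)c2)[N:4]=[N:6][CH2:1]1`. As drawn, from left to right, this step is a 1,3-dipolar cycloaddition of an azide to an alkene.

What is each molecule on the left? `[N-:6]=[N+:4]=[N:8]c1cccc(Cl)c1` is an aryl azide: a chain of three nitrogens, N8, N4 and N6, with the benzene ring on N8 and a chlorine at the meta position of that ring. N4 has a formal positive charge, N6 has a formal negative charge, and N6 is the open end of the chain. `[CH2:1]=[C:3](C)C` is isobutene, with a double bond between C3 and C1; C1 is a methylene end with two hydrogens.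

What stands on the right? `C[C:3]1(C)[CH2:1][N:6]=[N:4][N:8]1c1cccc(Cl)c1` is one neutral molecule, built on a ring of five atoms: C3, N8, N4, N6 and C1.

Which bonds are new? Two bonds form: N8-C3 joins the aryl-bearing nitrogen to the carbon with the two methyl groups, and N6-C1 joins the end nitrogen to the methylene carbon.

Which bonds are gone? No bond breaks outright in the drawing. N8-N4 drops to a single bond, and C3-C1 drops to a single bond. The formal charges on N4 and N6 are gone from the product.

One set of geometries, optimised at B3LYP-D3(BJ)/def2-SVP, serves both levels; a reaction energy is the difference between the separate, relaxed molecules of the two sides; electronic energies in the gas phase are used throughout.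

This step's reaction energy reads -26.0 kcal/mol at B3LYP-D3(BJ)/def2-SVP and -19.3 kcal/mol at B3LYP-D3(BJ)/def2-TZVP: a shift of +6.7 kcal/mol.

Over 636 counted steps of this class, the median shift is +6.8 kcal/mol, with eight of ten between +6.1 kcal/mol and +8.1 kcal/mol; this step is among those counted and lies inside that span.

With a further step of this class in hand, add 6.8 kcal/mol to the value at B3LYP-D3(BJ)/def2-SVP, and the result estimates its reaction energy at B3LYP-D3(BJ)/def2-TZVP, give or take 1.3 kcal/mol (how far the span above reaches from its median); the margin tells how well the one level can stand in for the other in this class, not how accurate either is.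

On this step: -26.0 kcal/mol plus 6.8 kcal/mol gives -19.2 kcal/mol; the calculation at B3LYP-D3(BJ)/def2-TZVP has -19.3 kcal/mol; the difference, 0.1 kcal/mol, is inside the margin.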